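Exam question: what does the step `CC(=O)[C@@:9](C)([CH3:7])[S@@:6](C)=[O:8]>>CC(=O)[C:9](C)=[CH2:7].C[S:6][OH:8]` do to its bonds, and what reaction energy goes with it? On the left stands one molecule, `CC(=O)C(C)(C)[S@@](C)=O`, in which C9 carries an acetyl group, two methyl groups and the sulfur S6, and S6 bears a methyl group and the oxygen O8. C7 is one of the two methyl carbons on C9, and H7 is one of the three hydrogens on C7. The step drawn here, read from left to right, is a sulfoxide syn elimination. On the right stand two molecules, the unsaturated ketone `[CH2:7]=[C:9](C)C(C)=O` and methanesulfenic acid `C[S:6][OH:8]`. The ketone holds C7 and C9; the acid holds S6, O8 and H7. One bond is new on the product side: H7-O8. Two bonds are gone: H7-C7 and C9-S6. C7-C9 rises to a double bond, which makes C7 a methylene end. The sulfur-oxygen bond is drawn double on the left and single on the right, where O8 carries the former H7. C9 bears no hydrogen on either side.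

Both reaction energies are differences between the separate, relaxed molecules of the two sides, product side less reactant side; in this class one molecule becomes two; energies, geometries and harmonic frequencies alike come from B3LYP-D3(BJ)/def2-SVP, gas phase; free energies are for ideal gases at 298.15 K, each species at 1 atm. This step's reaction energy is 13.6 kcal/mol in electronic energy and -1.8 kcal/mol in free energy: a correction of -15.4 kcal/mol. -13.6 kcal/mol is the entropy term by itself: splitting one molecule into two trades vibration for translation and rotation; zero-point energy and thermal enthalpy make up the other -1.8 kcal/mol of the correction. Leaving the class aside and counting all 8,144 computed steps in which one molecule becomes two, none larger than 24 non-hydrogen atoms, -15.1 kcal/mol is the median correction, and from -17.1 kcal/mol to -13.3 kcal/mol lie four in five; for a step whose class is not counted, that gives: electronic reaction energy less 15.1 kcal/mol, margin 2.0 kcal/mol. The margin is too narrow for some kinds of splitting, though, which take off about 18 kcal/mol. In this one class 93 steps are counted: median correction -15.5 kcal/mol, four fifths of them between -17.1 kcal/mol and -14.4 kcal/mol; this step's own correction lies inside that range. The class's rule gives a further step's reaction energy in free energy as its electronic reaction energy less 15.5 kcal/mol, give or take 1.6 kcal/mol, that range's farthest reach from its median; neither margin says how accurate a reaction energy is at this level: each measures the spread of the correction. For this step the count of molecules alone leads to -1.5 kcal/mol, the calculation to -1.8 kcal/mol: a gap of 0.3 kcal/mol, inside the count's margin of 2.0 kcal/mol. Worked with the class's median, 13.6 kcal/mol less 15.5 kcal/mol comes to -1.9 kcal/mol, 0.1 kcal/mol from the computed -1.8 kcal/mol, inside the class's margin of 1.6 kcal/mol; here the class's rule comes nearer. With the geometries unchanged, a better level, ωB97M-V/def2-TZVP, gives this step an electronic reaction energy of +17.9 kcal/mol. In free energy that makes +2.5 kcal/mol, which is uphill, not downhill.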